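Which bonds have to be made and broken in `C[Si](C)(C)Oc1cccc[c:3]1[C:8](=O)[N:2]=[N+:1]=[N-:9]>>C[Si](C)(C)Oc1cccc[c:3]1[N:2]=[C:8]=O.[N:1]#[N:9]`? C3-N2 forms, C3-C8 breaks and N2-N1 breaks. That makes one bond made and two broken. Two further bonds change their order in the same step: C8-N2 rises to a double bond and N1-N9 rises to a triple bond.

Where do these atoms stand in the reactant? C3 is a carbon of the benzene ring, and it bears the carbonyl carbon C8. The ring carbon next to C3 bears the oxygen of the trimethylsilyloxy group. C8 holds its carbonyl oxygen and the azide chain, which runs from N2 through N1 to N9. N2 is the inner nitrogen, N1 the central one with the formal positive charge, and N9 the terminal one with the formal negative charge. The silicon atom, its three methyl groups and the other ring atoms take no part in the bond changes.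

Which atoms leave? N1 and N9 depart as dinitrogen, a second molecule. One molecule goes in and two come out, and the products carry no formal charges.

What stays behind? N2 stays on C8 and gains C3 as its neighbour, so the ring is now joined through nitrogen. C8 has lost the ring and keeps two neighbours, N2 and its oxygen, and the carbon-oxygen bond is drawn double on both sides of the arrow. The chain from ring to oxygen is now the isocyanate `C[Si](C)(C)Oc1cccc[c:3]1[N:2]=[C:8]=O`, with the trimethylsilyloxy group still on the neighbouring ring carbon. The aryl group has moved from C8 to N2, the change of a Curtius rearrangement.

How high is the saddle point that joins the acyl azide to these two products?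

Each number in a solvent rests on single points at the gas-phase geometries, in electronic energy at B3LYP-D3(BJ)/def2-SVP, and is set against the gas phase; the barrier is counted from the minimum at the reactant end of the path; up to 0.5 kcal/mol counts as about the same.

On the way from the acyl azide to the isocyanate the calculation finds a barrier of 38.1 kcal/mol in the gas phase.

In acetonitrile the conductor-like model lowers the barrier by 2.8 kcal/mol and SMD lowers it by 2.6 kcal/mol.

In toluene the conductor-like model lowers the barrier by 1.5 kcal/mol and SMD lowers it by 1.4 kcal/mol.

Acetonitrile leaves the barrier 1.3 kcal/mol below where toluene leaves it, both in the conductor-like model.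

Charges are IAO charges.

The labelled atoms are the ring carbon C3, the carbonyl carbon C8 and the azide nitrogens N2, N1 and N9 as drawn; at them C3-N2 forms, C3-C8 breaks, N2-N1 breaks, C8-N2 rises to a double bond and N1-N9 rises to a triple bond.

Signs aside, the labelled atoms bear 0.40 e less charge at the transition state than at the reactant end of the path.

Take 100 steps computed alike whose labelled atoms bear over 0.10 e less charge, signs aside, at the transition state: acetonitrile in the conductor-like model lowers the barrier in 31 of them, leaves it about the same in 37 and raises it in 32; this step is among the 31 with the lower barrier; in SMD acetonitrile lowers this step's barrier. On the same geometries the more reliable ωB97M-V/def2-TZVP gives this step a gas-phase barrier of 30.0 kcal/mol.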